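`C[BH-:7](C)[N+:4](c1cccc(F)c1)=[CH2:2]`

Question: what has to happen at H7-C2 and B7-H7 in `C[BH-:7](C)[N+:4](c1cccc(F)c1)=[CH2:2]>>C[B:7](C)[N:4](c1cccc(F)c1)[CH3:2]`, and what is the molecule on each side?

The step drawn here, read from left to right, is a hydride shift from boron to carbon in the Lewis adduct of a borane and an imine. The step starts from the Lewis adduct of the borane and the imine, and the B-N bond stays; the saddle point and the path are computed here for that adduct alone, in the gas phase.

The bond to be made is H7-C2, and the bond to be broken is B7-H7. H7 is bonded to B7 on the left side and to C2 on the right side. The left side is one molecule, the adduct. Its boron atom, B7, bears H7 beside two methyl groups and has a formal negative charge. Its nitrogen atom, N4, has a formal positive charge and carries a phenyl ring with a fluorine atom meta to N4. The atom C2 is a terminal methylene group, bound to N4 by a double bond, and this C2-N4 double bond is the imine part of the adduct. The right side is also one molecule, a neutral aminoborane. In it C2 holds the former H7 as its third hydrogen, and the methylene group has become a methyl group on N4. C2-N4 drops to a single bond. Neither B7 nor N4 bears a formal charge on this side. B7 is drawn with three bonds where the left side has four, and N4 is drawn with three bonds where the left side has four, counting the double bond.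

In this class one molecule becomes another; the level is B3LYP-D3(BJ)/def2-SVP in the gas phase, for geometries and harmonic frequencies too; for both reaction energies the reactant side's energy is taken off the product side's: a difference between the reactant and the product, each at its lowest located minimum. The correction of this step is +1.4 kcal/mol: its reaction energy is -38.0 kcal/mol in electronic energy and -36.6 kcal/mol with zero-point energy. Zero-point energy is what vibrations hold even at absolute zero; no molecule is gained or lost here, so the correction reflects stiffer or softer vibrations, not more or fewer of them. Over all 14,077 computed steps in which one molecule becomes another, whatever their class, none larger than 26 non-hydrogen atoms, the median of the corrections is 0.0 kcal/mol and four in five fall between -0.9 kcal/mol and +1.8 kcal/mol; a step of an unknown class can go by its electronic reaction energy alone, give or take 1.8 kcal/mol. In this one class 90 steps are counted: median correction +1.8 kcal/mol, four fifths of them between +1.1 kcal/mol and +2.8 kcal/mol; this step lies inside that range. For a further step of the class: add 1.8 kcal/mol to its electronic reaction energy to obtain the one with zero-point energy; margin 1.0 kcal/mol (how far that range reaches from its median); a margin here is on the correction alone, not on the reaction energy's own accuracy. On this step the coarser rule adds nothing: -38.0 kcal/mol against -36.6 kcal/mol computed, 1.4 kcal/mol apart, inside the coarser rule's margin of 1.8 kcal/mol. By the class's median, -38.0 kcal/mol plus 1.8 kcal/mol, the estimate for this step is -36.2 kcal/mol: a gap of 0.4 kcal/mol to the computed -36.6 kcal/mol, inside the class's margin of 1.0 kcal/mol; of the two the class's rule lands nearer.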